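Carbon dioxide loss from four bridged lactones, notes for later. Chloro case, as drawn: `O=C[C@@]1(Cl)C[C@@H:5]2[CH:4]=[CH:1][C@H:3]1[C:8](=O)[O:7]2`. The two bridgehead carbons, C3 and C5, each carry one hydrogen and are joined by three two-atom bridges. One bridge is C1 and C4, the ring alkene. Another is C8 and O7, the lactone, with C8 also carrying the carbonyl oxygen. The third has a methylene carbon bonded to C5 and, bonded to C3, a quaternary carbon bearing the formyl group and the chloro group.

Now the step: `O=C[C@@]1(Cl)C[C@@H:5]2[CH:4]=[CH:1][C@H:3]1[C:8](=O)[O:7]2>>O=[C:8]=[O:7].O=C[C@@]1(Cl)C[CH:5]=[CH:4][CH:1]=[CH:3]1`. Two bonds break, C3-C8 and C5-O7, and C8 and O7 go off as carbon dioxide. O7-C8 rises to a double bond. In the ring that stays, C3-C1 and C4-C5 each rise to a double bond, and C1-C4 drops to a single bond. That ring is `O=C[C@]1(Cl)C=CC=CC1`, six carbons, with the formyl and chloro groups still on one carbon.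

The other members keep this skeleton and these labels: phenyl `O=C[C@]1(c2ccccc2)C[C@H:5]2[CH:4]=[CH:1][C@@H:3]1[C:8](=O)[O:7]2`, fluoro `O=C[C@]1(F)C[C@H:5]2[CH:4]=[CH:1][C@@H:3]1[C:8](=O)[O:7]2`, bromo `O=C[C@]1(Br)C[C@H:5]2[CH:4]=[CH:1][C@@H:3]1[C:8](=O)[O:7]2`. One group differs, and it stands on the quaternary carbon. It sits on none of C3, C5, C8 or O7. Its carbon is bonded to C3 and lies two bonds from C5, with the methylene carbon between them. Grouping by the atom attached there: chloro, fluoro and bromo each put a halogen directly on that carbon, and phenyl puts a ring carbon there. The formyl group stays put in all four.

What is open: how high is the barrier in each member, what happens to the reaction energy from member to member, which breaking bond has come further at the saddle point, and how evenly do the two change?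

Energies need their convention. Unless something else is named, barriers are counted from the reactant at its lowest located minimum and given in electronic energy, in the gas phase, at ωB97M-V/def2-TZVP//B3LYP-D3(BJ)/def2-SVP. Across the four lactones, in rising order of the barrier in electronic energy above the reactant at its lowest located minimum at ωB97M-V/def2-TZVP//B3LYP-D3(BJ)/def2-SVP in the gas phase: the bromo member, 37.1 kcal/mol, and the chloro member, 37.3 kcal/mol, and the fluoro member, 37.4 kcal/mol, and the phenyl member, 38.1 kcal/mol, about the same. The spread comes to a range of 1.0 kcal/mol between the lowest and the highest value of the barrier in electronic energy above the reactant at its lowest located minimum at ωB97M-V/def2-TZVP//B3LYP-D3(BJ)/def2-SVP in the gas phase in the series.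

Does the reaction energy change from member to member as well? Here the two sides are the starting lactone and the separated pair of carbon dioxide and the six-membered ring. The chloro lactone comes out with a reaction energy for the chloro member of -4.9 kcal/mol in electronic energy between the separate, relaxed molecules of the two sides at ωB97M-V/def2-TZVP//B3LYP-D3(BJ)/def2-SVP in the gas phase. With the phenyl group on the quaternary carbon, the calculation arrives at a reaction energy for the phenyl member of -3.6 kcal/mol in electronic energy between the separate, relaxed molecules of the two sides at ωB97M-V/def2-TZVP//B3LYP-D3(BJ)/def2-SVP in the gas phase. Fluoro has a reaction energy for the fluoro member of -4.1 kcal/mol in electronic energy between the separate, relaxed molecules of the two sides at ωB97M-V/def2-TZVP//B3LYP-D3(BJ)/def2-SVP in the gas phase. Bromo, the last of the halogen group here, has a reaction energy for the bromo member of -5.7 kcal/mol in electronic energy between the separate, relaxed molecules of the two sides at ωB97M-V/def2-TZVP//B3LYP-D3(BJ)/def2-SVP in the gas phase.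

On to the saddle point itself. The bond orders are of Wiberg's kind, in the IAO basis, at B3LYP-D3(BJ)/def2-SVP. Which of the two breaking bonds has come further? At the transition state of the chloro member, C3-C8 is less advanced than C5-O7. In numbers, C3-C8 has made 37% of its change in bond order at the transition state of the chloro member, and C5-O7 has made 69% of its change in bond order. For phenyl, C5-O7 is further along than C3-C8 at the transition state of the phenyl member. There C3-C8 has made 37% of its change in bond order at the transition state of the phenyl member, and C5-O7 has made 71% of its change in bond order. Fluoro next: at the transition state of the fluoro member, C5-O7 is further along than C3-C8. The percentages: C3-C8 has made 37% of its change in bond order at the transition state of the fluoro member, and C5-O7 has made 70% of its change in bond order. Then bromo, where C5-O7 is further along than C3-C8 at the transition state of the bromo member. Its pair: C3-C8 has made 38% of its change in bond order at the transition state of the bromo member, and C5-O7 has made 68% of its change in bond order.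

Where does the saddle point stand on the whole path? Counting both bonds as a pair, the two breaking bonds have made 53% of their change in bond order on average at the transition state of the chloro member, and the two breaking bonds have made 54% of their change in bond order on average at the transition state of the phenyl member. For the other two halogen lactones, the two breaking bonds have made 53% of their change in bond order on average at the transition state of the fluoro member, and the two breaking bonds have made 53% of their change in bond order on average at the transition state of the bromo member. The transition state is central in all four members.

How stretched is the bond from C5 to the ring oxygen in each member? The optimised structures have C5-O7 measuring 2.18 Å at the transition state of the chloro member and C5-O7 measuring 2.20 Å at the transition state of the phenyl member. Beside them stand C5-O7 measuring 2.19 Å at the transition state of the fluoro member and C5-O7 measuring 2.16 Å at the transition state of the bromo member.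

Last question: how evenly do the two breaking bonds share the change? The computed structures come out with a synchronicity of 0.70 at the transition state of the chloro member and a synchronicity of 0.68 at the transition state of the phenyl member. Next to these stand a synchronicity of 0.69 at the transition state of the fluoro member and a synchronicity of 0.71 at the transition state of the bromo member.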